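At the sight of `c1ccc(SC[C@H](CN[C@H]2CSc3ccccc3OC2)C)[c:2]([O-:5])c1C(C)C.[CH3:9][Br:8]>>C[C@@H](CN[C@@H]1COc2c(cccc2)SC1)CSc1cccc([c:2]1[O:5][CH3:9])C(C)C.[Br-:8]`, the forecaster pictured O5 attacking C9 from the back while bromide left from the opposite side. The step is an SN2 attack on an alkyl halide by an aryloxide. In the drawing, O5 carries the negative charge and sits on ring carbon C2, whose two ring neighbours bear the isopropyl group and the sulfur of the side chain. That chain also holds a secondary amine. C9 is a methyl carbon. O5-C9 forms and C9-Br8 breaks, and the bromine leaves as bromide.

The forecaster reasoned that a methyl carbon and a good leaving group should ease the attack. It reasoned that a phenoxide should attack less readily than an alkoxide since its charge would spread into the ring. The forecaster judged that the isopropyl group and the thioether arm would obstruct the approach to O5. It thought the amine hydrogen might fold back and bind O5, and that this contact would weaken at the transition state. The forecaster concluded that the barrier should sit somewhat above that of simple phenoxide. The forecaster expected the step to release energy, and it reasoned that the transition state should come moderately early. It expected C9-Br8 to be moderately stretched there and O5-C9 to remain long.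

Now for the computed numbers. Structures and energies were produced by a neural network potential, OrbMol v2. The zero is the two partners' complex, in gas-phase electronic energy, save where noted. The calculation gives the step a 15.0 kcal/mol barrier. The blind guess of 14.0 kcal/mol for the barrier proved 1.0 kcal/mol too low. One initial conformer stands behind the barrier.

Turning to the geometry of the saddle point, the three atoms in play show an angle O5-C9-Br8 of 177° at the saddle. The charges and the Wiberg bond orders come from GFN2-xTB. On that measure the saddle point has a bond order of 0.34 for O5-C9 at the transition state and a bond order of 0.54 for C9-Br8, next to a bond order of 1.27 for C2-O5.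

Now the distances. The reactant shows C9-Br8 at 1.96 Å at the reactant end of the path, and the saddle point shows C9-Br8 of length 2.40 Å at the saddle point. The guess of 2.32 Å for C9-Br8 lay 0.08 Å too short. The product has O5-C9 of length 1.45 Å in the path's last minimum, and the saddle point has an O5-C9 length of 2.00 Å at the saddle point. The forecast of 2.03 Å for O5-C9 proved 0.03 Å too long. The potential was fitted to ωB97M-V/def2-TZVPD.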